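A: Start from the drawing: `C[C@@:4](c1ccccc1F)([CH2:5][CH:2]=[CH2:8])[CH:1]=[CH2:6]>>C/[C:4](c1ccccc1F)=[CH:1]\[CH2:6][CH2:8][CH:2]=[CH2:5]`. C4 is a quaternary carbon. It carries a methyl group, a fluorophenyl ring with the fluorine on the ring carbon next to the point of attachment, the alkene carbon C1, which is double bonded to the terminal carbon C6, and the methylene carbon C5. C5 is bonded to C2, and C2 is double bonded to the terminal carbon C8.

B: Read that as a chain for me. Which atoms meet?

A: The chain runs C6, C1, C4, C5, C2, C8, and its two ends meet. C8-C6 forms and C5-C4 breaks. C2-C5 rises to a double bond, and so does C4-C1. C8-C2 drops to a single bond, and so does C1-C6.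

B: Where does the fluorine stand in all this?

A: On the ring, and the ring atoms stay out of the bonds that change as drawn. In the product, C4 still holds the methyl group and the fluorophenyl ring, now as an alkene carbon.

B: What do we call the step?

A: The step drawn here, read from left to right, is a Cope rearrangement.

B: And where do the structures come from?

A: The saddle point and the minima on both sides were optimised at B3LYP-D3(BJ)/def2-SVP. At the saddle point the reacting atoms form a ring of six atoms, in a chair. Every other level here is a single point on those structures.

B: That leaves the open questions. How high is the barrier, and how far does the number differ from one level to another? What becomes of the reaction energy?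

A: As a convention, the level is B3LYP-D3(BJ)/def2-SVP in the gas phase, the energies are given in electronic energy and a barrier is counted from the reactant at its lowest located minimum, unless something else is named.

B: Give me the shifts before any barrier. Begin with the other two levels that use B3LYP.

A: From B3LYP-D3(BJ)/def2-SVP to B3LYP/6-31G(d)//B3LYP-D3(BJ)/def2-SVP the barrier, counted from the reactant at its lowest located minimum, rises by 1.9 kcal/mol; both barriers are in electronic energy in the gas phase. Then, from B3LYP-D3(BJ)/def2-SVP to B3LYP-D3(BJ)/def2-TZVP//B3LYP-D3(BJ)/def2-SVP the barrier, counted from the reactant at its lowest located minimum, moves by 0.1 kcal/mol: the two values count as about the same; both barriers are in electronic energy in the gas phase.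

B: And the two remaining levels?

A: From B3LYP-D3(BJ)/def2-SVP to M06-2X/6-311+G(d,p)//B3LYP-D3(BJ)/def2-SVP the barrier, counted from the reactant at its lowest located minimum, rises by 5.5 kcal/mol; both barriers are in electronic energy in the gas phase. For the last one, from B3LYP-D3(BJ)/def2-SVP to M06-2X/def2-TZVP//B3LYP-D3(BJ)/def2-SVP the barrier, counted from the reactant at its lowest located minimum, rises by 5.3 kcal/mol; both barriers are in electronic energy in the gas phase.

B: Now the barriers themselves, in that same order of levels, please.

A: One set of structures, the saddle point and the minima on both sides as optimised at B3LYP-D3(BJ)/def2-SVP, gives a barrier in electronic energy above the reactant at its lowest located minimum in the gas phase of 28.4 kcal/mol at B3LYP-D3(BJ)/def2-SVP, 30.3 kcal/mol at B3LYP/6-31G(d), 28.3 kcal/mol at B3LYP-D3(BJ)/def2-TZVP, 33.9 kcal/mol at M06-2X/6-311+G(d,p) and 33.7 kcal/mol at M06-2X/def2-TZVP.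

B: Now the reaction energies, on those same structures, level by level. What does the geometry's own level give?

A: The step comes out with a -5.4 kcal/mol reaction energy at B3LYP-D3(BJ)/def2-SVP in the gas phase, in electronic energy, between the reactant and the product, each at its lowest located minimum. Next in the order stands a -9.2 kcal/mol reaction energy at B3LYP/6-31G(d)//B3LYP-D3(BJ)/def2-SVP in the gas phase, in electronic energy, between the reactant and the product, each at its lowest located minimum. Then comes a -5.9 kcal/mol reaction energy at B3LYP-D3(BJ)/def2-TZVP//B3LYP-D3(BJ)/def2-SVP in the gas phase, in electronic energy, between the reactant and the product, each at its lowest located minimum. The remaining two entries are a -3.3 kcal/mol reaction energy at M06-2X/6-311+G(d,p)//B3LYP-D3(BJ)/def2-SVP in the gas phase, in electronic energy, between the reactant and the product, each at its lowest located minimum and a -4.2 kcal/mol reaction energy at M06-2X/def2-TZVP//B3LYP-D3(BJ)/def2-SVP in the gas phase, in electronic energy, between the reactant and the product, each at its lowest located minimum.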